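A: In `c1cc(cnc1-n1[c:5](c(-c2ccnc(c2)OC)cn1)[O-:1])C(NCC1(CCCC1)COC)=O.[CH3:6][Cl:3]>>n1cc([c:5]([O:1][CH3:6])n1-c1ccc(cn1)C(=O)NCC1(CCCC1)COC)-c1ccnc(c1)OC.[Cl-:3]` the bonds to make and break are O1-C6, which forms, and C6-Cl3, which breaks. What happens here is a halide displacement at carbon by an aryloxide.

B: Read the two sides for me.

A: The substrate has a five-membered ring with two adjacent nitrogens. In the reactants O1 carries the negative charge and is bonded to C5, and C6 is a methyl carbon bonded to Cl3. In the products O1 is bonded to both C5 and C6, and Cl3 is a chloride anion.

B: How high is the saddle point between those two sides? Does one number answer that, and in which kind of energy?

A: Take the convention first: the zero is the separated molecules, with gas-phase electronic energy, except where stated. A neural network potential named OrbMol v2 produced both geometries and energies. The calculation gives the step a barrier of 8.7 kcal/mol above the isolated molecules, in electronic energy. The barrier is that of a single initial conformer.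

B: That is the bare electronic energy. What happens in free energy?

A: The barrier from the isolated molecules climbs by 13.3 kcal/mol once free energy (298 K, 1 atm, low modes after Grimme) is used instead of electronic energy. The step then has a barrier of 22.0 kcal/mol above the separated molecules, in free energy.

B: What does that treatment of low modes do?

A: It puts the entropy of each vibration between that of a harmonic oscillator and that of a free rotor, the softer the vibration the closer to the rotor, while zero-point energy and enthalpy stay harmonic.

B: Now the zero. What other reference does the count have, and how far apart do the two lie?

A: Counting from the complex of the two partners instead of the separated molecules puts 11.4 kcal/mol on the electronic barrier. For the same saddle point the calculation also has a barrier of 20.1 kcal/mol above the complex of the two partners, in electronic energy.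

B: And the free energy from that reference?

A: There this step has a barrier of 21.6 kcal/mol above the complex of the two partners, in free energy. The potential imitates ωB97M-V in def2-TZVPD.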